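`CC(C)[C:4](C)=[C:6]=O.CO[C:1](C)=[C:5]=O`

Which bonds have to be made and broken among C4, C6, C1 and C5 can be read from the step as drawn: `CC(C)[C:4](C)=[C:6]=O.CO[C:1](C)=[C:5]=O>>CO[C@:1]1(C)[C:6](=O)[C@:4](C)(C(C)C)[C:5]1=O`. The step drawn here, read from left to right, is a [2+2] cycloaddition of two ketenes to a cyclobutane-1,3-dione. On the left stand two ketenes, both neutral. In `CC(C)[C:4](C)=[C:6]=O`, C4 is double-bonded to the carbonyl carbon C6 and carries a methyl and an isopropyl group. In `CO[C:1](C)=[C:5]=O`, C1 is double-bonded to the carbonyl carbon C5 and carries a methyl and a methoxy group. Two bonds form between the molecules, C4-C5 and C6-C1, each joining the carbonyl carbon of one ketene to the substituted carbon of the other. C4-C6 drops to a single bond, and C1-C5 drops to a single bond. No bond is drawn as breaking outright, and every atom of both ketenes reappears in the one product molecule. That molecule, `CO[C@:1]1(C)[C:6](=O)[C@:4](C)(C(C)C)[C:5]1=O`, contains a four-membered ring of carbon atoms with two carbonyl groups. Within it, the carbonyl carbons C5 and C6 alternate with C1 and C4, which are saturated on the product side and drawn with a defined configuration.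

In this class two molecules become one; a single level serves throughout, B3LYP-D3(BJ)/def2-SVP in the gas phase, for geometries and harmonic frequencies too; each reaction energy is the difference between the separate, relaxed molecules of the two sides: what the product side has, less what the reactant side has; 298.15 K, every species an ideal gas at 1 atm. This step has an electronic reaction energy of -37.3 kcal/mol; in free energy it stands at -19.7 kcal/mol: a correction of +17.6 kcal/mol. +15.2 kcal/mol is the entropy term by itself: two freely moving molecules have become one, which trades translation and rotation for vibration; zero-point energy and thermal enthalpy make up the other +2.4 kcal/mol of the correction. Across all classes, over 22,021 computed steps in which two molecules become one (none larger than 28 non-hydrogen atoms), the corrections have their median at +18.1 kcal/mol; +16.1 kcal/mol to +19.7 kcal/mol holds four in five; so a step of no known class is estimated by its electronic reaction energy plus 18.1 kcal/mol, with 2.0 kcal/mol as the margin. The margin is too narrow for some kinds of joining, though, whose correction is only about 15 kcal/mol. Set apart as this class, 52 counted steps show a median correction of +16.6 kcal/mol, with +15.8 kcal/mol to +17.3 kcal/mol for four in five; this step's own correction lies over that range. With the class known, add 16.6 kcal/mol to a further step's electronic reaction energy to get the one in free energy, with a margin of 0.8 kcal/mol (how far that range reaches from its median); neither margin says how accurate a reaction energy is at this level: each measures the spread of the correction. For this step the count of molecules alone leads to -19.2 kcal/mol, the calculation to -19.7 kcal/mol: a gap of 0.5 kcal/mol, inside the count's margin of 2.0 kcal/mol. With the class's median instead, -37.3 kcal/mol plus 16.6 kcal/mol makes -20.7 kcal/mol, 1.0 kcal/mol away from the computed -19.7 kcal/mol, outside the class's margin of 0.8 kcal/mol; here the coarser rule comes nearer.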